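Every bond stays in place across this step, and the drawing at the end is the drawing at the start. The source of both geometries and energies is a neural network potential, OrbMol v2. Take the first compound, `COc1cnc(-n2cnc(C)n2)c2[nH]cc(C(=O)C(=O)N3C[C@@H]4[C@H](C3)[CH2:3][N:6]([C:5]([C:1]3=CCCCC3)=[O:2])[CH2:4]4)c12`, molecule A, and set beside it `C[C@H:9](CSC(=O)c1ccccc1)[C:11](=[O:8])[N:12]1[C@H:7]([C:10](=O)O)C[C@@H]2CCCC[C@@H:13]21`, molecule B. In each the step is a rotation about the carbon-nitrogen bond of a tertiary amide. At the moving part the two share a carbonyl carbon that carries its oxygen and a single carbon substituent, and a nitrogen that sits in a five-membered ring and bears no hydrogen. That ring is fused to a second ring in both compounds.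

The differences begin at the neighbours. In molecule A, C3 and C4 flank N6 as ring methylene carbons, in a fused bicycle of two five-membered rings. In molecule B, the neighbours of N12 are unlike: C7 carries a carboxylic acid through C10, and C13 is a ring-fusion carbon shared with a six-membered ring. On the carbonyl side, C5 is bonded to C1, an alkene carbon of a cyclohexene ring, whereas C11 is bonded to C9, an open-chain carbon with a methyl group and a side chain ending in a benzoyl thioester. At the far end of molecule A, the other nitrogen of the bicycle leads through two adjacent carbonyls to a fused aromatic system bearing a methoxy group and a triazole ring.

Follow the oxygen of the first amide as it swings across the nitrogen ring. The side of O2 of molecule A is held by C4 before the turn and by C3 after the turn. C5-N6 of molecule A moves from 1.36 Å through 1.44 Å at the transition state to 1.36 Å. The group joined through C5-C1 of molecule A turns as well.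

The second amide goes through the same sequence. The side of O8 of molecule B is held by C7 before the turn and by C13 after the turn. C11-N12 of molecule B is 1.35 Å before the turn, 1.44 Å in the transition structure and 1.36 Å after the turn. A turn about C9-C11 of molecule B comes with the motion. A turn about C7-C10 of molecule B comes with the motion.

Counting starts at the starting minimum, in gas-phase electronic energy. The calculation gives a 15.2 kcal/mol barrier for molecule A and a climb of 25.7 kcal/mol to the saddle point for molecule B. A single starting conformer stands behind each barrier. The second minimum of molecule A sits 1.0 kcal/mol above the first, and counted from the start, the final form of molecule B is 10.7 kcal/mol higher. OrbMol v2 mimics ωB97M-V/def2-TZVPD. Now set the two climbs side by side. The barrier of molecule B is 10.5 kcal/mol higher than that of molecule A. Keep the bicycle, the acid and the thioester chain in view when you read that gap. These molecules differ in more than the groups beside the axis. A last word on the paths before you use these figures. A single saddle point was located per molecule, and more may exist.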